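I start at the reactant end, with every bond still as drawn. One partner is `N[C:7]1([OH:4])O[CH2:2]1`. It is a three-membered ring made of C7, C2 and an oxygen. C7 carries an amino group and the hydroxyl group O4-H4. C2 is a methylene carbon. The other partner is `[NH:1]=[CH2:5]`, with a double bond between C5 and N1. The product is `N[C:7](O[CH2:2][CH2:5][NH2:1])=[O:4]`, an open chain.

I list what has to happen. C2-C5 forms. N1-H4 forms. C2-C7 breaks, and that opens the small ring. O4-H4 breaks, so H4 passes from oxygen to nitrogen. C7-O4 rises to a double bond. C5-N1 drops to a single bond. I trace the reacting atoms round: C7, O4, H4, N1, C5, C2, and back to C7. At the transition state they form a ring of six atoms.

Now my questions. Where do the atoms stand at the start of the stretch in which the bonds change? How high is the barrier? Where on the path does the transition state lie? Does the hydrogen move before the carbon-carbon bond closes, or the other way round? Is there one stage or are there several?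

I need conventions before any number. For energies, barriers are counted from the complex of the two partners; unless something else is named they are given in electronic energy, in the gas phase, at B3LYP-D3(BJ)/def2-SVP. For the bonds, bond orders are Wiberg bond orders in the IAO basis.

I look at the start of the stretch. What I want to see is where H4 sits between O4 and N1, and the distance that separates C2 and C5. The calculation finds that at 1% of the stretch of the path in which the bonds change the electronic energy at B3LYP-D3(BJ)/def2-SVP in the gas phase is 13.4 kcal/mol above the complex of the two partners, with C2-C5 at 2.57 Å (bond order 0.03), N1-H4 at 1.60 Å (0.18), C2-C7 at 1.51 Å (0.90), O4-H4 at 1.01 Å (0.69).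

Next, the top of the path. I ask how high it is. The path's own level yields a barrier in electronic energy above the complex of the two partners at B3LYP-D3(BJ)/def2-SVP in the gas phase that comes to 30.6 kcal/mol. A second level on the same geometry has a barrier in electronic energy above the complex of the two partners at ωB97M-V/def2-TZVP//B3LYP-D3(BJ)/def2-SVP in the gas phase that comes to 35.8 kcal/mol.

Where is that top? In the calculation, the transition state lies at 26% of the stretch of the path in which the bonds change. I also want its character, and judged by how far the bond changes have come, the transition state is central.

Now I compare the hydrogen with the carbon skeleton at that point. On the nitrogen side, at the transition state, C2-C5 is less advanced than N1-H4. On the oxygen side, at the transition state, O4-H4 is further along than C2-C5.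

I move on past the top. What I look at now is the small ring, the gap between C2 and C5, and the place of H4. The computed path shows that at 50% of the stretch of the path in which the bonds change the electronic energy at B3LYP-D3(BJ)/def2-SVP in the gas phase is 19.6 kcal/mol above the complex of the two partners, with C2-C5 at 2.29 Å (bond order 0.56), N1-H4 at 1.03 Å (0.82), C2-C7 at 1.92 Å (0.22), O4-H4 at 1.75 Å (0.08).

That leaves the question of stages. Here the path has a single stage.

The sequence is still open. I take the N1-H4 bond and the C2-C5 bond as the pair to ask about. Which of them changes first? As for that sequence, along the path N1-H4 changes before C2-C5.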